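Bonds to make and break, by label, all read off this reaction: `C[N+:2]([C-:7](c1ccoc1)[CH:4]=[CH2:1])=[CH2:8]>>C[N:2]1[C:7](c2ccoc2)=[CH:4][CH2:1][CH2:8]1`. The step drawn here, read from left to right, is a 1,5-electrocyclisation of a C-vinyl azomethine ylide.

Note to self on the list: C8-C1 forms, the one new bond of the step, and no bond breaks outright. In the same step, N2-C8 drops to a single bond, C4-C1 drops to a single bond, and C7-C4 rises to a double bond. Those four labels are everything to track.

Now the reactant, as drawn. It is an open chain of five heavy atoms in the order C8, N2, C7, C4, C1, and the two ends of that chain, C8 and C1, are the atoms that have to bond. N2 carries the formal plus charge, a methyl group, a double bond to C8 and a single bond to C7. C7 carries the formal minus charge and has three neighbours: N2, C4 and a furan ring, attached through the ring carbon two bonds from the ring oxygen. C4 has one hydrogen and a double bond to C1. C8 and C1 are methylene ends with two hydrogens each. The methyl group and the furan ring are the only groups on the chain, and they stand on the neighbours N2 and C7.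

What is new in the product is a five-membered ring of N2, C7, C4, C1 and C8, with its one double bond at C7-C4. C7 keeps the furan ring, N2 keeps the methyl group, C1 and C8 are ring methylene groups, and the formal charges are gone.

The geometries come from B3LYP-D3(BJ)/def2-SVP; the barriers, electronic energies in the gas phase, count from the reactant at its lowest located minimum. At B3LYP/def2-SVP this step's barrier is 10.6 kcal/mol, at B3LYP-D3(BJ)/def2-SVP 10.6 kcal/mol: a move by 0.0 kcal/mol. Eight of ten of the 93 steps of its class computed alike show a move between -1.0 kcal/mol and +0.1 kcal/mol, with a median of -0.5 kcal/mol: this step lies inside that span. The class's median move, -0.5 kcal/mol, is small: what counts on a next step of this class computed alike is the allowance: the barrier at B3LYP/def2-SVP with the median added came within 0.6 kcal/mol of the barrier at B3LYP-D3(BJ)/def2-SVP in eight of ten or more of these steps. For this step the sum is 10.1 kcal/mol and the barrier at B3LYP-D3(BJ)/def2-SVP 10.6 kcal/mol: 0.5 kcal/mol apart, within the allowance; with nothing added the two barriers lie 0.0 kcal/mol apart; this step is one of the 93 steps counted.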